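`C[C:9](C)=[N:7][CH:3]=[C:5](O)O`

Bonds to keep track of, by label: C5-C9, C5-C3, C3-N7 and C9-N7, in `C[C:9](C)=[N:7][CH:3]=[C:5](O)O>>C[C:9]1(C)[N:7]=[CH:3][C:5]1(O)O`. The bonds that change in this step: a carbon-carbon bond forms, a carbon-nitrogen single bond becomes a double bond, a carbon-carbon double bond becomes a single bond and a carbon-nitrogen double bond becomes a single bond; the members of its class, steps that start from one molecule, drawn from a public data set and recomputed here, share this pattern. The sorting looks at the changing bonds and at which of them share an atom, at nothing beyond in the molecule; the members hold up to 10 non-hydrogen atoms.

The reactant is one open chain, and its backbone runs C9, N7, C3, C5. C9 sits at one end of that backbone: it carries two methyl groups and is double-bonded to N7. N7 has no substituent of its own, just its two neighbours, C9 and C3, with a single bond to C3. C3 carries one hydrogen and is double-bonded to C5. C5, at the other end, carries two hydroxyl groups and no hydrogen. The molecule has no formal charge anywhere as drawn. Both ends of the backbone are carbons, and those two ends have to meet. C5-C9 forms between them. C5-C3 drops to a single bond, C3-N7 rises to a double bond, and C9-N7 drops to a single bond. At the saddle point the reacting atoms form a ring of four atoms. The product is a four-membered ring of one nitrogen and three carbons, and its new bond joins a saturated carbon bearing two methyl groups to a saturated carbon bearing two hydroxyl groups.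

Both barriers are electronic energies in the gas phase, counted from the minimum at the reactant end of the path, on geometries from B3LYP-D3(BJ)/def2-SVP. This step's barrier reads 47.1 kcal/mol at B3LYP/def2-SVP and 46.5 kcal/mol at B3LYP-D3(BJ)/def2-SVP, a move by -0.6 kcal/mol. In its class, 289 steps computed alike, the same change comes to -0.3 kcal/mol in the median and to between -0.8 kcal/mol and +0.1 kcal/mol in eight of ten: this step lies inside that span. A small median move, -0.3 kcal/mol: the allowance is what to mind; for a next step computed alike expect the barrier at B3LYP-D3(BJ)/def2-SVP within 0.5 kcal/mol of its barrier at B3LYP/def2-SVP plus the class's median: of the steps counted, eight of ten or more bear that out. This step's own barriers, 47.1 kcal/mol at B3LYP/def2-SVP and 46.5 kcal/mol at B3LYP-D3(BJ)/def2-SVP, differ by 0.6 kcal/mol; with the median added the sum reads 46.8 kcal/mol and misses by 0.3 kcal/mol: within the allowance. The 289 steps counted include this step.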